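Start at the reactant end of the path, where no bond has begun to change yet, with the step as drawn: `C1CC1[C@@H:5]([C:8]#[CH:4])[O:1][CH:7]=[CH2:2]>>C1CC1[CH:5]=[C:8]=[CH:4][CH2:2][CH:7]=[O:1]`.

The step drawn here, read from left to right, is a propargyl Claisen-type [3,3]-sigmatropic rearrangement to an allene.

Left side: a vinyl ether of a secondary propargylic alcohol. O1 holds C5 on one side and C7 on the other. C7 carries one hydrogen and is double-bonded to C2, the methylene end of the vinyl group. C5 is drawn as a stereocentre, with four different groups on it: a hydrogen, O1, C8 and a cyclopropyl group. That cyclopropyl group is a three-membered carbon ring, and it is the one substituent in the molecule beyond the two unsaturated arms. C8 is the inner alkyne carbon and bears no hydrogen. It is triple-bonded to C4, the terminal alkyne carbon with its one hydrogen. The two atoms that have to meet, C2 and C4, carry no substituent, only hydrogens. The cyclopropyl group sits on C5, next to O1 and C8.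

Right side: an aldehyde and an allene in one open chain. C7 is now the aldehyde carbon, double-bonded to O1 and still carrying its hydrogen. C2 is a methylene between C7 and C4. C4, C8 and C5 make up the allene, with C8 in the middle. The cyclopropyl group is still on C5, which now forms one end of the allene and keeps its hydrogen.

So one bond forms and one breaks. C2-C4 forms, joining the vinyl end to the alkyne end. O1-C5 breaks, taking the oxygen off the carbon that bears the cyclopropyl group. Four more bonds change order as drawn: C7-O1 rises to a double bond, C2-C7 drops to a single bond, C5-C8 rises to a double bond, and C8-C4 goes from triple to double. No atom joins or leaves, and every hydrogen stays on its carbon, so the product is an isomer of the reactant. At the saddle point the reacting atoms form a ring of six atoms: C2, C7, O1, C5, C8 and C4.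

Energies are electronic, at B3LYP-D3(BJ)/def2-SVP in the gas phase, counted from the minimum at the reactant end of the path; how far a bond has come means the share made of its change in Wiberg bond order between the path's two ends. 24.6 kcal/mol up to the saddle point, -25.2 kcal/mol from end to end of the path. At the saddle point C2-C4 measures 2.31 Å (bond order 0.28) and O1-C5 measures 1.83 Å (bond order 0.48). The 120 steps of its class, computed alike, have a median of 38% for how far the two forming and breaking bonds have come at the saddle point, and eight of ten lie between 32% and 41%; here it is 38% on the mean: this step lies inside that span. Halved at the median of their reaction energies, -24.9 kcal/mol, these steps show a median of 37% at the saddle points of the more downhill half and of 40% in the other half: in this class the bonds have come less far at the saddle points of the more downhill steps; this step is of the more downhill half. Three classes computed alike, in the order of their median reaction energies, each with that median and with the median of how far the bonds have come at its saddle points: a 1,3-dipolar cycloaddition of a sulfine (a thiocarbonyl oxide) to an alkyne, 405 steps: -57.5 kcal/mol, 30%; this step's class, 120 steps: -24.9 kcal/mol, 38%; an azide-tetrazole ring closure, 382 steps: +0.9 kcal/mol, 36%. On a next step of this step's class allow for 6 points to either side of the class's median: eight of ten or more of its steps lie within that; less far the more downhill that next step is. At the more reliable ωB97M-V/def2-TZVP the median reaction energy for the 1,3-dipolar cycloaddition of a sulfine to an alkyne would be about -50 kcal/mol in place of -57.5 kcal/mol. At ωB97M-V/def2-TZVP the median reaction energy for the azide-tetrazole ring closure would be about -5 kcal/mol in place of +0.9 kcal/mol, so over half of the steps counted for it are downhill, not uphill.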